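A: The step is `O=[S:4]1(=O)[CH2:6][C:2](F)=[CH:9][C@H:7]1c1ccccc1>>O=[S:4]=O.F[C:2](=[CH2:6])/[CH:9]=[CH:7]\c1ccccc1`. Two bonds have to break, C6-S4 and C7-S4, and the drawn structures show no new bond between atoms that were unbonded.

B: So sulfur leaves the ring with both its oxygens. What does the carbon framework do?

A: The reactant's ring has five members as drawn: S4, C6, C2, C9 and C7. Once S4 is gone, the four carbons remain a chain, C6, C2, C9, C7. C6-C2 rises to a double bond and C9-C7 rises to a double bond. C2-C9 drops to a single bond.

B: That gives two double bonds joined through C2-C9, the diene `C=C(F)/C=C\c1ccccc1`, beside sulfur dioxide, `O=S=O`. Where do the substituents stand?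

A: Fluorine stands on C2 and the phenyl group on C7. C6 is a methylene carbon in the reactant and a methylene end in the diene. C9 and C7 carry one hydrogen each.

B: And the stereochemistry?

A: C7 is the reactant's one stereocentre, and the diene has none. The C9-C7 double bond is drawn with the phenyl group cis to C2.

B: The two bonds to S4 are unlike, then: C6-S4 ends on a methylene carbon, C7-S4 on a carbon that bears the phenyl group. How high is the saddle point that this loss of sulfur dioxide has to cross?

A: Energies are electronic, at B3LYP-D3(BJ)/def2-SVP; the barrier is counted from the minimum at the reactant end of the path; each number in a solvent rests on single points at the gas-phase geometries and is set against the gas phase; 0.5 kcal/mol or less counts as about the same. The calculation gives this step a barrier of 17.2 kcal/mol in the gas phase.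

B: Fluorine stays on C2 through the whole step.

A: In the conductor-like model acetonitrile raises the barrier by 1.0 kcal/mol and toluene raises it by 0.7 kcal/mol.

A: In SMD acetonitrile raises the barrier by 1.0 kcal/mol and toluene raises it by 0.4 kcal/mol: the second counts as about the same as in the gas phase.

A: Which of the two continuum models is used, the conductor-like one or SMD, moves the barrier by no more than 0.5 kcal/mol for either solvent.

B: By charge is meant the IAO charge. The labelled atoms are the ring atoms as drawn, S4, C6, C2, C9 and C7; C6-S4 and C7-S4 break at them, C6-C2 and C9-C7 rise to double bonds, and C2-C9 drops to a single bond.

A: Signs aside, the labelled atoms bear 0.59 e less charge at the transition state than at the reactant end of the path. Take 100 steps computed alike whose labelled atoms bear over 0.10 e less charge, signs aside, at the transition state: acetonitrile in the conductor-like model lowers the barrier in 31 of them, leaves it about the same in 35 and raises it in 34; this step is among the 34 with the higher barrier; in SMD acetonitrile raises this step's barrier. B3LYP-D3(BJ)/def2-SVP puts this step's gas-phase barrier too low: on the same geometries ωB97M-V/def2-TZVP gives 32.4 kcal/mol.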